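Question: what happens to the bonds in the step `CO[C@:5]1(C(C)(C)C)[CH:9]=[CH:1][C:2]1=O>>CO/[C:5](C(C)(C)C)=[CH:9]/[CH:1]=[C:2]=O`, and how high is its barrier?

C5 is a ring carbon of the reactant, and it carries a methoxy group and a tert-butyl group. Its two other neighbours are C2, the carbonyl carbon, and C9, which bears one hydrogen. C9 is joined by the ring's double bond to C1, which also bears one hydrogen, and C1 is joined to C2. The reactant `CO[C@:5]1(C(C)(C)C)[CH:9]=[CH:1][C:2]1=O` is a cyclobutenone: a ring of four carbons that holds a ketone and a carbon-carbon double bond. C5 has four different neighbours, and the drawing marks it as a stereocentre.

The product `CO/[C:5](=[CH:9]/[CH:1]=[C:2]=O)C(C)(C)C` has no ring. C5 keeps both of its groups and is now doubly bonded to C9. The chain runs on from C9 through C1 to C2, and C2 holds the oxygen in a ketene unit, with a double bond on each side. C5 and C2 no longer share a bond. Reactant and product have the same atoms, no hydrogen changes its carbon, and nothing enters or leaves, so this is the ring opening of one molecule.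

The bookkeeping comes straight from these two drawings. C2-C5 breaks, and no new bond joins two atoms that were apart. The electron pair of that broken bond goes into the link between C5 and C9, so C9-C5 rises to a double bond. The second pair of the ring double bond passes to the link between C1 and C2: C1-C9 drops to a single bond and C2-C1 rises to a double bond. The carbon-oxygen double bond at C2 stays as drawn. Two curved arrows describe the change, and C5 ends with three neighbours and is no stereocentre in the product.

Each number in a solvent rests on single points at the gas-phase geometries, in electronic energy at B3LYP-D3(BJ)/def2-SVP, and is set against the gas phase; the barrier is counted from the minimum at the reactant end of the path; up to 0.5 kcal/mol counts as about the same. In the calculation the ring opening has a barrier of 25.2 kcal/mol in the gas phase. The conductor-like model raises the barrier by 1.0 kcal/mol in acetonitrile and raises it by 0.5 kcal/mol in toluene: the second counts as about the same as in the gas phase. SMD raises the barrier by 0.9 kcal/mol in acetonitrile and raises it by 0.5 kcal/mol in toluene: the second counts as about the same as in the gas phase. Which of the two continuum models is used, the conductor-like one or SMD, moves the barrier by no more than 0.5 kcal/mol for either solvent. The charges are IAO charges. The labelled atoms are the ring carbons C5, C9, C1 and C2 of the reactant as drawn; C2-C5 breaks, C2-C1 and C9-C5 rise to double bonds, and C1-C9 drops to a single bond. Signs aside, the labelled atoms bear about as much charge at the transition state as at the reactant end of the path. In every 100 steps computed alike whose labelled atoms bear about as much charge, signs aside, at the transition state, acetonitrile in the conductor-like model lowers the barrier in 48, raises it in 17 and leaves it about the same in 35: this step belongs to the 17 with the higher barrier; in SMD acetonitrile raises this step's barrier.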